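In `COC(=O)[C:9]1=[C:3](c2ccoc2)[C@@H:5]2CC[C@H:2]1[C:7]2=[O:8]>>COC(=O)[C:9]1=[CH:2]CC[CH:5]=[C:3]1c1ccoc1.[C-:7]#[O+:8]`, the methyl ester group sits on C9 and a furan ring sits on C3, joined through a ring carbon that has no bond to the furan oxygen. C9 and C3 are the two ends of the one carbon-carbon double bond of the bicyclic skeleton. C9 is bonded to the bridgehead C2, C3 is bonded to the bridgehead C5, and each bridgehead bears one hydrogen. A chain of two methylene groups links C5 to C2. C7 links the same two bridgeheads, and C7 carries O8 as a ketone.

What does the drawing make of this skeleton? The reactant holds a six-membered carbon ring, spanned by a one-carbon carbonyl bridge.

Which bonds holding the bridge have to change? C5-C7 breaks and C2-C7 breaks, so the bridge departs as carbon monoxide. No new bond is drawn between atoms that were apart in the reactant. C7-O8 rises to a triple bond, and the drawn product carries a formal negative charge on C7 and a formal positive charge on O8.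

What becomes of the ring that stays behind? C5-C3 rises to a double bond and C9-C2 rises to a double bond, and C3-C9 drops to a single bond. The product is a cyclohexadiene, with the ester group and the furan ring on the two inner carbons of the diene, C9 and C3. The methylene chain stands in the product as it stood in the reactant.

How high is the barrier to this extrusion?

Each number in a solvent rests on single points at the gas-phase geometries, in electronic energy at B3LYP-D3(BJ)/def2-SVP, and is set against the gas phase; the barrier is counted from the minimum at the reactant end of the path; up to 0.5 kcal/mol counts as about the same. For this extrusion the calculation finds a barrier of 37.7 kcal/mol in the gas phase.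

In the conductor-like model acetonitrile raises the barrier by 1.1 kcal/mol and toluene raises it by 0.6 kcal/mol. In SMD acetonitrile raises the barrier by 1.8 kcal/mol and toluene raises it by 1.5 kcal/mol. For toluene SMD leaves the barrier 0.9 kcal/mol above the conductor-like model's, the larger of the two gaps between the models.

By charge is meant the IAO charge. The labelled atoms are the bridgeheads C2 and C5, the bridge carbon C7 with its oxygen O8, and the alkene carbons C3 and C9, and at them C5-C7 and C2-C7 break, C5-C3 and C9-C2 rise to double bonds, C7-O8 rises to a triple bond and C3-C9 drops to a single bond. At the transition state the labelled atoms bear 0.48 e less charge, signs aside, than at the reactant end of the path. Take 100 steps computed alike whose labelled atoms bear over 0.10 e less charge, signs aside, at the transition state: acetonitrile in the conductor-like model lowers the barrier in 31 of them, leaves it about the same in 35 and raises it in 34; this step is among the 34 with the higher barrier; in SMD acetonitrile raises this step's barrier.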